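`[N-:4]=[N+:5]=[O:9].CC(=O)[C:2]1=[CH:8]CCCC1>>CC(=O)[C@:2]12CCCC[C@H:8]1[O:9][N:5]=[N:4]2`

`[N-:4]=[N+:5]=[O:9].CO[C:2]1=[CH:8]CCCC1>>CO[C@:2]12CCCC[C@H:8]1[O:9][N:5]=[N:4]2`

Read from left to right, both reactions drawn here are of one class: each is a 1,3-dipolar cycloaddition of nitrous oxide to an alkene.

The acetyl member and the methoxy member differ at one position: the group on C2 of the alkene. In the acetyl member, C2 carries a carbonyl carbon that bears a methyl group; in the methoxy member, C2 carries an oxygen that bears a methyl group. Each alkene is a six-membered carbocycle with one ring double bond, C8-C2, and C8 bears a hydrogen. The partner in both members is nitrous oxide, a chain of three atoms, N4, N5 and O9, drawn with a negative charge on N4 and a positive charge on N5. The two ends of this chain add across the ring double bond: O9-C8 forms and N4-C2 forms. In the same step, C8-C2 drops to a single bond and O9-N5 drops to a single bond. The group that is changed therefore sits directly on an atom that gains a bond. Each product is a bicycle, in which the six-membered ring shares C8-C2 with a new five-membered ring of C2, N4, N5, O9 and C8. That new ring contains a nitrogen-nitrogen double bond, and the acetyl or methoxy group remains on C2.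

At 1.0 kcal/mol or less a gap counts as too close to call; the barriers are given at B3LYP-D3(BJ)/def2-SVP, in the gas phase, all of them; the geometries come from B3LYP-D3(BJ)/def2-SVP for both kinds of energy, the harmonic frequencies from the same level; a barrier means, for both members, the height above the separated molecules; for the free energies every molecule counts as an ideal gas at 1 atm and 298.15 K; at the saddle point the two molecules move as one: of two molecules' translation and rotation only one molecule's is left, and the free energy counts that loss where the electronic energy does not.

In electronic energy the calculation gives 24.9 kcal/mol for the acetyl member and 27.9 kcal/mol for the methoxy member; between the two lies a gap of 3.0 kcal/mol, the acetyl member being the lower.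

In free energy the barrier is 37.2 kcal/mol for the acetyl member and 39.7 kcal/mol for the methoxy member; the gap is 2.5 kcal/mol, and the lower barrier is the acetyl member's.

The acetyl member's barrier moves by +12.3 kcal/mol from electronic energy to free energy, the methoxy member's by +11.8 kcal/mol; with its sign, as the methoxy member's barrier less the acetyl member's, the gap reads +3.0 kcal/mol and then +2.5 kcal/mol: a move of 0.5 kcal/mol.

With 214 pairs of 201 reactions of this class counted, a single barrier moves by a median of 12.1 kcal/mol, the gap of a pair by a median of 0.3 kcal/mol, signs left aside; eight of ten gaps stay within 0.7 kcal/mol; of the 120 pairs whose gap is called in electronic energy, the order in free energy is the same in 103, the reverse in none and too close to call in 17; the count takes in this pair too.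

With a further pair of the class in view, the gap in electronic energy carries over to free energy as it is, within 0.7 kcal/mol in eight cases of ten; against a gap's 0.3 kcal/mol, a barrier's own median move is 12.1 kcal/mol: twice as much or more; these numbers are on the change of the kind of energy alone, not on how true the harmonic treatment is.

For this pair the gap's move is 0.5 kcal/mol: within the 0.7 kcal/mol that covers eight cases of ten; the acetyl member has the lower barrier in electronic energy and in free energy alike: the order holds.

How often such an estimate holds was counted on some computed cases of the class; for further cases it may hold less often.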